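Notes on one nitrogen loss. The forecaster saw the structures, the bonds that change, the level and the medium; it saw no number from the calculation. What it had to go on was this step as drawn: `c1ccc(C[C@H]2C[C@H:6]3[N:8]=[N:9][C@@H:4]2[CH:5]=[N:1]3)cc1>>c1ccc(C[C@H]2C[CH:6]=[N:1][CH:5]=[CH:4]2)cc1.[N:9]#[N:8]`.

As drawn, from left to right, this step is a retro-Diels-Alder loss of dinitrogen from the bridged adduct of an azine and an alkene or allene.

Reading the reactant by hand first. The six-membered ring runs from C4 to C5, on to N1 and C6, then through a methylene carbon and the carbon that bears the benzyl group, and back to C4. C5 and N1 share the double bond of the imine. The azo bridge of N9 and N8 spans the ring from C4 to C6, with N9 on C4 and N8 on C6. Two bonds break: C4-N9 and N8-C6. The ring keeps its six atoms. In the drawn product C4-C5 rises to a double bond, C6-N1 rises to a double bond, N1-C5 drops to a single bond, and N9-N8 rises to a triple bond. The methylene carbon and the benzyl-bearing carbon keep their bonds as drawn.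

Now the forecast. The forecaster reasoned that shedding dinitrogen from this bicycle should release a great deal of energy. It concluded that the saddle should lie early on the path, with the breaking bonds only modestly stretched and the nitrogen-nitrogen bond partway to a triple bond. The forecaster argued that the conjugation developing with the imine should assist both breaking bonds at once and ease the barrier. The forecaster reasoned that the double bond growing at C4-C5 should help C4 let go of N9 more readily than the nitrogen end helps C6, so C4-N9 should stretch further than N8-C6. The forecaster guessed a single figure for the barrier and one length for each breaking bond.

Now the calculation, geometry first. Start from the bridge in the reactant: the optimised structure has C4-N9 measuring 1.51 Å at the reactant end of the path and N8-C6 measuring 1.51 Å. Moving to the saddle point, the calculation has C4-N9 measuring 1.86 Å at the transition state. The forecast of 2.15 Å for C4-N9 proved 0.29 Å too long. The other bridge bond comes in with N8-C6 measuring 1.82 Å. The forecast of 2.05 Å for N8-C6 proved 0.23 Å too long.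

Both lengths are in hand, so on to the energies. For everything below, unless the sentence names something else, read every energy as electronic energy at ωB97M-V/def2-TZVP on geometries from B3LYP-D3(BJ)/def2-SVP in the gas phase and every barrier as measured from the minimum at the reactant end of the path. The climb to the saddle point goes in these notes next, across the whole set of methods. With the saddle point and the minima on both sides kept as optimised at B3LYP-D3(BJ)/def2-SVP, the barrier in electronic energy above the minimum at the reactant end of the path in the gas phase comes to 8.5 kcal/mol at B3LYP-D3(BJ)/def2-SVP, 8.3 kcal/mol at B3LYP-D3(BJ)/6-31G(d), 11.5 kcal/mol at M06-2X/6-31G(d), 12.5 kcal/mol at ωB97X-D/6-311+G(d,p) and 12.1 kcal/mol at ωB97M-V/def2-TZVP. The blind forecast of 30.0 kcal/mol for the barrier in electronic energy above the minimum at the reactant end of the path at ωB97M-V/def2-TZVP//B3LYP-D3(BJ)/def2-SVP in the gas phase proved 17.9 kcal/mol too high. Beyond the saddle point lie the ring product and dinitrogen, at a reaction energy of -33.8 kcal/mol between the minima at the two ends of the path, in electronic energy at ωB97M-V/def2-TZVP//B3LYP-D3(BJ)/def2-SVP in the gas phase.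

Back to the inside of the saddle point, bond by bond. Bond orders are Wiberg bond orders in the IAO basis and charges are IAO charges, at B3LYP-D3(BJ)/def2-SVP. The two bridge bonds keep a bond order of 0.56 for C4-N9 at the transition state and a bond order of 0.57 for N8-C6. Around the ring, the same structure carries a bond order of 1.26 for C4-C5, a bond order of 1.28 for C6-N1 and a bond order of 1.57 for N1-C5. Between the two nitrogens sits a bond order of 2.34 for N9-N8.

The last question is the position of the saddle point on the path. The path has a single stage. Taking the breaking bonds one at a time, C4-N9 has covered 41% of the way to its product bond order at the transition state, and N8-C6 has covered 39% of the way to its product bond order. At the transition state, C4-N9 and N8-C6 are about equally far along. On average the two breaking bonds stand at 40% of their change in bond order at the transition state. As to where the saddle point sits on the path, the blind forecast that the transition state would be early holds: the transition state is early.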